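The drawn reaction is `C12[C@H]([C@](C)([OH:2])[C@@H](CCCCCCC)OC=2O[C@@H](C1=O)C)O.C(C)([C:3](=O)[n+:9]1ccc(cc1)N1CCCC1)C.C(C)(=O)[O-:8]>>C12C(=O)[C@H](OC=2O[C@@H]([C@](C)([C@@H]1O)[O:2][C:3](C(C)C)=O)CCCCCCC)C.C(=O)(C)[OH:8].[n:9]1ccc(cc1)N1CCCC1`. On the left stand three partners. The substrate has a six-membered ring that holds one oxygen and is fused to a five-membered ring; a heptyl chain hangs on the ring carbon next to the ring oxygen. O2 is a tertiary hydroxyl oxygen on a ring carbon that also bears a methyl group, and H2 is its proton. A secondary hydroxyl group on the neighbouring ring carbon appears unchanged on the right. In the isobutyryl pyrrolidinopyridinium, the carbonyl carbon C3 bears an isopropyl group and is bonded to the ring nitrogen N9, which has a positive formal charge. The acetate has its negative formal charge on O8. On the right all three molecules are neutral: O2 belongs to an ester with C3, the former H2 sits on O8 in acetic acid, and N9 is a pyridine nitrogen. O2-C3 and H2-O8 form; C3-N9 and O2-H2 break. What happens here is an acyl transfer from an acyl pyridinium ion to an alcohol, with a carboxylate taking the proton.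

The forecaster was given the drawings, the bonds that change, the method and the questions, and no number. It reasoned that the acyl cation would be a strong electrophile, and that the pyrrolidino donor would make it less reactive. The forecaster pictured acetate lying against the positively charged ring in a tight ion pair. Part of that electrostatic stabilisation should be given up on approach to the carbonyl carbon. The forecaster judged that the tertiary alcohol and the branched isobutyryl group would raise the barrier above that of a simple primary alcohol with an acetyl donor. The forecaster concluded that charge neutralisation would supply a strong driving force and hold the barrier down. It reasoned that attack by oxygen would need substantial deprotonation, because a neutral tertiary hydroxyl group should be a poor nucleophile. Acetate was thought to be a far stronger base than an oxygen bound to an acylium-type centre. The forecaster concluded that the proton would lie largely on O8 in the transition state. There C3 should be pyramidalising toward a tetrahedral arrangement. The forecaster expected the good pyridine leaving group to have begun to loosen. It judged C3-N9 to be stretched at that point but unbroken.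

Both energies and geometries stem from a neural network potential named OrbMol v2. The potential imitates ωB97M-V with def2-TZVPD. Each electronic energy includes a correction from a small network taught on related steps at the potential's target DFT level. Barriers are counted from the reactant-side minimum, as gas-phase electronic energy; at the reactant end the molecules form a single complex. The reactants face a barrier of 16.0 kcal/mol. The blind guess of 13.0 kcal/mol for the barrier came out 3.0 kcal/mol too low. The overall balance of the step is a reaction energy of -5.9 kcal/mol from one end of the path to the other, where the products stay together as one complex. One conformer and arrangement of the partners was followed, and a lower one is not ruled out.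

Attention now turns to the geometry. O2-C3 is the new bond at the acyl carbon, and the computed structures show an O2-C3 distance of 1.97 Å in the transition structure and an O2-C3 distance of 1.37 Å at the product end. For the bond that O2 gives up, they show O2-H2 at 1.00 Å in the path's first minimum and an O2-H2 distance of 1.36 Å in the transition structure. Bond orders are Wiberg's, computed with GFN2-xTB. The two bonds at O2 carry a bond order of 0.33 for O2-C3 at the transition state and a bond order of 0.24 for O2-H2.

H2-O8 is the bond that forms at the acetate oxygen. The optimised structures have a bond order of 0.59 for H2-O8 at the transition state and an H2-O8 distance of 0.98 Å at the product end of the path. The remaining geometry of this bond is an H2-O8 distance of 1.10 Å in the transition state. The guess of 1.08 Å for H2-O8 turned out 0.02 Å too short.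

C3-N9 is the bond that breaks at the pyridine nitrogen. The calculation assigns it a bond order of 0.81 for C3-N9. Its geometry appears as a C3-N9 distance of 1.46 Å in the path's first minimum and a C3-N9 distance of 1.54 Å at the transition state. The forecast of 1.80 Å for C3-N9 came out 0.26 Å too long. Zero-point energy is missing from the electronic energies, while a hydrogen moves in this step. At the end of this path the pyridine has left the carbon; a shallow tetrahedral adduct on the way is not ruled out at the reference level.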